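Student: How high is the barrier of this step, when one saddle point can be quoted with so many different numbers?

Tutor: Start with the drawing: `O=C[c:4]1[cH:2][cH:5]o[cH:9]1.FC[CH:8]=[O:1]>>O=C[C:4]1=[CH:2][C@@H:5]2O[C@H:9]1[C@@H:8](CF)[O:1]2`. In `O=C[c:4]1[cH:2][cH:5]o[cH:9]1` the formyl group sits on C4, which lies between C2 and C9, and the ring oxygen joins C5 to C9. In `FC[CH:8]=[O:1]` the fluoromethyl group sits on C8, the carbon of the carbonyl group. Two bonds form, C9-C8 and C5-O1. C4-C2 rises to a double bond, while C9-C4, C2-C5 and C8-O1 drop to single bonds. The product is `O=CC1=C[C@@H]2O[C@H]1[C@@H](CF)O2`. At the transition state the reacting atoms form a ring of six atoms, and the approach is exo. As drawn, from left to right, this step is a hetero-Diels-Alder reaction of a diene with a heterodienophile.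

From these structures one would expect a hard step. The forecaster reasoned that forming the two new bonds would destroy the stabilisation of the furan ring. It thought the carbonyl pi bond would be reluctant to give way. It argued that the formyl group on C4 would work against the polarity match with the carbonyl partner. It judged that the fluoromethyl group on C8 should make the carbonyl carbon more electrophilic. It expected these costs to nearly cancel the gain from the two new bonds in the product.

One convention comes first: what follows is electronic energy at ωB97M-V/def2-TZVP on geometries from B3LYP-D3(BJ)/def2-SVP in the gas phase, with each barrier counted from the separated molecules, wherever nothing else is named. The calculation gives a barrier of 23.3 kcal/mol at ωB97M-V/def2-TZVP//B3LYP-D3(BJ)/def2-SVP in the gas phase, in electronic energy, above the separated molecules. Concerning this climb, the blind forecast of 29.0 kcal/mol for the barrier in electronic energy above the separated molecules at ωB97M-V/def2-TZVP//B3LYP-D3(BJ)/def2-SVP in the gas phase turned out 5.7 kcal/mol too high.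

Now the kind of energy. The first move away from the bare number is a barrier of 25.5 kcal/mol at ωB97M-V/def2-TZVP//B3LYP-D3(BJ)/def2-SVP in the gas phase, in electronic energy with zero-point energy, above the separated molecules. Next comes a barrier of 24.5 kcal/mol at ωB97M-V/def2-TZVP//B3LYP-D3(BJ)/def2-SVP in the gas phase, in enthalpy, above the separated molecules. Then stands a barrier of 38.9 kcal/mol at ωB97M-V/def2-TZVP//B3LYP-D3(BJ)/def2-SVP in the gas phase, in free energy (harmonic, 1 atm), above the separated molecules. The treatment of low modes after Grimme gives each vibration an entropy between that of a harmonic oscillator and that of a free rotor, closer to the rotor the softer the vibration, while zero-point energy and enthalpy stay harmonic. That treatment yields a barrier of 39.1 kcal/mol at ωB97M-V/def2-TZVP//B3LYP-D3(BJ)/def2-SVP in the gas phase, in free energy (low modes after Grimme, 1 atm), above the separated molecules. The standard state comes last, with a barrier of 37.0 kcal/mol at ωB97M-V/def2-TZVP//B3LYP-D3(BJ)/def2-SVP in the gas phase, in free energy (harmonic, 1 M), above the separated molecules. Its partner with the treated low modes is a barrier of 37.2 kcal/mol at ωB97M-V/def2-TZVP//B3LYP-D3(BJ)/def2-SVP in the gas phase, in free energy (low modes after Grimme, 1 M), above the separated molecules.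

The level of theory is the next setting to vary. Keeping the structures of the saddle point and of the minima on both sides as B3LYP-D3(BJ)/def2-SVP gave them, the barrier in electronic energy above the separated molecules in the gas phase is 20.0 kcal/mol at B3LYP-D3(BJ)/def2-SVP, 18.6 kcal/mol at B3LYP-D3(BJ)/6-31G(d), 20.0 kcal/mol at M06-2X/6-31G(d) and 23.3 kcal/mol at ωB97M-V/def2-TZVP. Measured against the level of the geometries, going from B3LYP-D3(BJ)/def2-SVP to B3LYP-D3(BJ)/6-31G(d)//B3LYP-D3(BJ)/def2-SVP, in electronic energy in the gas phase, lowers the barrier, counted from the separated molecules, by 1.4 kcal/mol. For the other functional, going from B3LYP-D3(BJ)/def2-SVP to M06-2X/6-31G(d)//B3LYP-D3(BJ)/def2-SVP, in electronic energy in the gas phase, moves the barrier, counted from the separated molecules, by 0.0 kcal/mol: the two values count as about the same.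

Solvent models come last. For acetonitrile, the barrier, counted from the separated molecules, moves by 0.3 kcal/mol on the way from the gas phase into the SMD (solvation model based on density) continuum model of acetonitrile, at B3LYP-D3(BJ)/def2-SVP, in electronic energy: the two values count as about the same. For toluene, the barrier, counted from the separated molecules, moves by 0.6 kcal/mol on the way from the gas phase into a conductor-like polarizable continuum model of toluene, at B3LYP-D3(BJ)/def2-SVP, in electronic energy: the two values count as about the same, and the barrier, counted from the separated molecules, moves by 0.2 kcal/mol on the way from the gas phase into the SMD (solvation model based on density) continuum model of toluene, at B3LYP-D3(BJ)/def2-SVP, in electronic energy: the two values count as about the same.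

Now to where the step leads. The path ends with a reaction energy of 1.8 kcal/mol at ωB97M-V/def2-TZVP//B3LYP-D3(BJ)/def2-SVP in the gas phase, in electronic energy, between the minima at the two ends of the path. The geometry's own level gives a reaction energy of 7.5 kcal/mol at B3LYP-D3(BJ)/def2-SVP in the gas phase, in electronic energy, between the minima at the two ends of the path. The separated molecules show a reaction energy of -1.3 kcal/mol at ωB97M-V/def2-TZVP//B3LYP-D3(BJ)/def2-SVP in the gas phase, in electronic energy, between the separate, relaxed molecules of the two sides. The blind forecast of -6.0 kcal/mol for the reaction energy in electronic energy between the separate, relaxed molecules of the two sides at ωB97M-V/def2-TZVP//B3LYP-D3(BJ)/def2-SVP in the gas phase turned out 4.7 kcal/mol too low.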